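Problem. An aldehyde that carries a methoxy group on the neighbouring alkene carbon is drawn rearranging into a three-membered ring ether with a methylene group outside the ring: `C=[C:4]([O:9]C)[CH:1]=[O:3]>>C=[C:4]1[O:3][C@@H:1]1[O:9]C`. What barrier does the calculation give for this step, and what reaction energy? On the convention: barriers are counted from the reactant as the data set optimised it on its own; unless something else is named they are given in electronic energy, in the gas phase, at B3LYP-D3/TZVP. The energies are the RGD1 data set's own, at B3LYP-D3/TZVP; the set assigned the saddle point to this reaction with a trained classifier and reports no path followed from it at a DFT level; bond orders and charges are ours, at B3LYP-D3(BJ)/def2-SVP on the data set's geometries.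

Solution. Read the drawn structures side by side. In the reactant `C=[C:4]([CH:1]=[O:3])[O:9]C` the methoxy oxygen O9 sits on C4, and C4 is bonded to the aldehyde carbon C1, which carries O3 by a double bond. In the product `C=[C:4]1[O:3][C@@H:1]1[O:9]C` O9 sits on C1, and O3 bridges C1 and C4 in a ring of three atoms. So three bonds are at stake. C4-O9 breaks. C1-O9 forms. C4-O3 forms. The C1-O3 bond drops to a single bond. The four reacting atoms C1, O3, C4 and O9 make up a ring of four at the saddle point.

How high should such a step be? The forecaster reasoned that the methoxy oxygen is conjugated with both the alkene and the aldehyde in the reactant (a mistake, as its lone pair can delocalise into the alkene but not the aldehyde), and that this stabilisation would be given up. It thought that an oxygen migrating from one carbon to its neighbour would be intrinsically slow, since no good cation or anion would be there to support the bridge. The forecaster judged that the lone pairs of the alkoxy group could lend only some help, and that the methyl group and the terminal methylene would be spectators. On that reasoning a very costly step was expected.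

The calculation gives a barrier in electronic energy at B3LYP-D3/TZVP in the gas phase (above the reactant as the data set optimised it on its own) that comes to 85.2 kcal/mol. On the height of the barrier: the blind forecast of 62.0 kcal/mol for the barrier in electronic energy at B3LYP-D3/TZVP in the gas phase (above the reactant as the data set optimised it on its own) lies 23.2 kcal/mol under the calculated value.

Where does the product stand? The calculation gives a reaction energy of 29.5 kcal/mol in electronic energy at B3LYP-D3/TZVP in the gas phase (between the molecules of the two sides, each as the data set optimised it on its own). For the way back it gives a reverse barrier of 55.6 kcal/mol in electronic energy at B3LYP-D3/TZVP in the gas phase (above the product as the data set optimised it on its own).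

What does the saddle point look like? The forecaster pictured O9 as a bridge roughly equidistant from C1 and C4. It expected the old bond to C4 to be stretched beyond a normal single bond, and it expected the new contact to C1 to be somewhat longer still.

The calculated geometry shows lengths of 1.59 Å for C1-O9 and 2.19 Å for C4-O3 and 2.12 Å for C4-O9 at the transition state. On the new bond of the methoxy oxygen: the forecast of 2.05 Å for C1-O9 is 0.46 Å longer than the calculated value. On its old bond: the forecast of 1.95 Å for C4-O9 is 0.17 Å shorter than the calculated value.

How far has each bond changed at the saddle point? A word on the measure: bond orders are Wiberg bond orders in the IAO basis and charges are IAO charges, at B3LYP-D3(BJ)/def2-SVP on the data set's geometries. For the migrating oxygen, C1-O9 stands at 60% of its change in bond order at the transition state, and C4-O9 stands at 72% of its change in bond order. For the ring closure, C4-O3 stands at 27% of its change in bond order. On the two new bonds: C1-O9 is further along than C4-O3 at the transition state. On the two bonds at C4: C4-O9 is further along than C4-O3 at the transition state. The former carbonyl bond shows a C1-O3 bond order of 1.33 at the transition state. On the average over the bonds: the three forming and breaking bonds have made 53% of their change in bond order on average, and this is a central transition state.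

Where does the charge sit at that point? The two oxygens appear as O3 with a charge of -0.54 e at the transition state and O9 with a charge of -0.40 e. The two carbons between them appear as C1 with a charge of 0.29 e and C4 with a charge of 0.23 e.

In short: a barrier of 85.2 kcal/mol in electronic energy at B3LYP-D3/TZVP in the gas phase (above the reactant as the data set optimised it on its own); a reaction energy of 29.5 kcal/mol in electronic energy at B3LYP-D3/TZVP in the gas phase (between the molecules of the two sides, each as the data set optimised it on its own).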